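`CS(=O)(=O)[N:5]=[N+:1]=[N-:6].C[C:4]#[C:9]c1ccco1>>CS(=O)(=O)[n:5]1[n:1][n:6][c:4](C)[c:9]1-c1ccco1`

`CS(=O)(=O)[N:5]=[N+:1]=[N-:6].C[C:4]#[C:9]c1cccc(C#N)c1>>CS(=O)(=O)[n:5]1[n:1][n:6][c:4](C)[c:9]1-c1cccc(C#N)c1`

Read from left to right, both reactions drawn here are of one class: each is a 1,3-dipolar cycloaddition of an azide to an alkyne.

Same in the 2-furyl member and the 3-cyanophenyl member: the azide partner, methanesulfonyl azide, and the reacting part of the alkyne. In the azide a chain of three nitrogens is bonded to the sulfur: N5 carries the sulfonyl group, N1 is the central atom with the formal plus charge, N6 is the terminal atom with the formal minus charge. The sulfur also carries a methyl group and two oxygens. The alkyne partner has a C4-C9 triple bond, and C4 carries a methyl group in both members. Two bonds form in both: N5-C9 and N6-C4. No bond is drawn as breaking. The two new bonds tie the ends of the azide chain to the two alkyne carbons, and a five-membered ring closes.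

The one change is the group on C9, an atom that gains a bond. In the 2-furyl member that group is a furan ring, five-membered with one oxygen, bonded to C9 through the ring carbon next to that oxygen. In the 3-cyanophenyl member it is a benzene ring bonded to C9 through one ring carbon, with a cyano group two ring bonds away from that carbon.

Products: triazoles, with the ring sequence N5, N1, N6, C4, C9. The sulfonyl group stays on N5, the methyl group on C4, and the 2-furyl or 3-cyanophenyl ring on C9.

A gap is called only where it is larger than 1.0 kcal/mol; both media are asked on one set of geometries, optimised in the gas phase; the two barriers have one kind of zero: the separated molecules; all barriers here are electronic energies from one level, B3LYP-D3(BJ)/def2-SVP.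

In the gas phase one finds a barrier of 13.1 kcal/mol for the 2-furyl member and of 14.5 kcal/mol for the 3-cyanophenyl member; the 2-furyl member's is the lower by 1.4 kcal/mol.

The 2-furyl member's barrier stands at 14.4 kcal/mol and the 3-cyanophenyl member's at 15.8 kcal/mol in a conductor-like polarizable continuum model of toluene: the 2-furyl member has the lower one, by 1.4 kcal/mol.

The barriers move by +1.3 kcal/mol for the 2-furyl member and by +1.3 kcal/mol for the 3-cyanophenyl member between the gas phase and the conductor-like model of toluene; the gap, the 3-cyanophenyl member's barrier less the 2-furyl member's, stays at +1.4 kcal/mol: no move, to the tenth.

Across 420 counted pairs of 327 reactions in this class, a single barrier moves by a median of 1.2 kcal/mol, the gap of a pair by a median of 0.2 kcal/mol, signs left aside; eight of ten gaps keep within 0.5 kcal/mol; counted over the 226 pairs whose gap is called in the gas phase: the same order in the conductor-like model of toluene in 201, the other order in none, too close to call in 25; this pair is among those counted.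

With a further pair of the class in view, the gap in the conductor-like model of toluene is usually found within 0.5 kcal/mol of the gap in the gas phase; the barriers themselves move at least twice as far: 1.2 kcal/mol in the median against 0.2 kcal/mol; these numbers are on the change of medium alone, not on how true the continuum model is.

This pair's gap moves by 0.0 kcal/mol, within the 0.5 kcal/mol that eight of ten keep; the pair's order holds: the 2-furyl member has the lower barrier in the gas phase and in the conductor-like model of toluene.

How often such an estimate holds was counted on some computed cases of the class; for further cases it may hold less often.

The gas-phase barriers are better taken from ωB97M-V/def2-TZVP, which on the same geometries gives 20.4 kcal/mol for the 2-furyl member and 21.2 kcal/mol for the 3-cyanophenyl member.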